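At the reactant end of the path there are two molecules, and no bond joins them. The reaction as drawn is `CN(C)C(=O)[CH:5]=[N+:2]=[N-:4].c1cc([C:8]#[CH:3])ccn1>>CN(C)C(=O)[C@H:5]1[N:2]=[N:4][C:8](c2ccncc2)=[CH:3]1`. On the left, `CN(C)C(=O)[CH:5]=[N+:2]=[N-:4]` carries a dimethylamide group on C5, and C5 also holds one hydrogen. C5 is joined to N2, which bears the formal plus charge, and N2 is joined to the end nitrogen N4, which bears the formal minus charge. The other molecule, `[CH:3]#[C:8]c1ccncc1`, is a pyridine ring carrying an alkyne: C8 is attached to the ring, and C3 is the terminal carbon with its hydrogen.

On the right, two new bonds have formed, C5-C3 and N4-C8, and C5, N2, N4, C8 and C3 make up a ring of five atoms. C5-N2 is drawn double on the left and single on the right. C3-C8 is drawn triple on the left and double on the right. The pyridine ring stays on C8, and the dimethylamide group stays on C5.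

As drawn, from left to right, this step is a 1,3-dipolar cycloaddition of a diazo compound to an alkyne.

Planning this step, I want to know how high the climb is and how the two new bonds share the work. For the numbers, energies are given in electronic energy at B3LYP-D3(BJ)/def2-SVP in the gas phase and a barrier is counted from the complex of the two partners, unless something else is named. Likewise, by bond order is meant the Wiberg bond order in the IAO basis, by charge the IAO charge.

The atoms to watch are C5 with C3 and N4 with C8. At 1% of the stretch of the path in which the bonds change, the electronic energy at B3LYP-D3(BJ)/def2-SVP in the gas phase is 12.3 kcal/mol above the complex of the two partners, with C5-C3 at 2.51 Å (bond order 0.07), N4-C8 at 2.68 Å (0.04).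

Where does the transition state lie? The transition state is reached at 29% of the stretch of the path in which the bonds change. How high is the climb to it? The calculation finds a barrier that comes to 20.8 kcal/mol above the complex of the two partners, in electronic energy at B3LYP-D3(BJ)/def2-SVP in the gas phase. Right beside it stands a barrier that comes to 22.9 kcal/mol above the complex of the two partners, in electronic energy at ωB97M-V/def2-TZVP//B3LYP-D3(BJ)/def2-SVP in the gas phase.

How far have the two new bonds come at that point? The two forming bonds have made 27% of their change in bond order at the transition state, on average: by that measure (under 40% early, over 60% late) it is early; where it lies on the way, in per cent of the stretch, is another measure. Which of C5-C3 and N4-C8 has come further there? At the transition state, N4-C8 is less advanced than C5-C3.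

Do the two bonds change together or one after the other? Along the path N4-C8 lags behind C5-C3. C5-C3 has made half of its change by 38% of the stretch of the path in which the bonds change, and N4-C8 has made half of its change by 60% of that stretch. The path runs in one stage.

Then C5 with C3 and N4 with C8 are the atoms to look at again. At 99% of the stretch of the path in which the bonds change, the electronic energy at B3LYP-D3(BJ)/def2-SVP in the gas phase is 29.2 kcal/mol below the complex of the two partners, with C5-C3 at 1.52 Å (bond order 1.00), N4-C8 at 1.53 Å (1.00). The path goes on beyond the point at 99% of that stretch: the energy there is still 13.2 kcal/mol above the minimum at the product end of the path. The calculation gives a reaction energy of -42.4 kcal/mol between the minima at the two ends of the path, in electronic energy at B3LYP-D3(BJ)/def2-SVP in the gas phase.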